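`[CH:1]#[N+:4][NH-:7].CC[C:8]#[C:6]C(=O)OC`

An ethyl group sits on C8 and a methyl ester group on C6, the two carbons of the alkyne `CC[C:8]#[C:6]C(=O)OC`. The carbonyl carbon of the ester is bonded directly to C6, and the methylene carbon of the ethyl group directly to C8. Neither alkyne carbon bears a hydrogen. In `[CH:1]#[N+:4][NH-:7]` the three reacting atoms form a chain: C1 bears one hydrogen and is triply bonded to N4, N4 carries a formal positive charge, and N7 bears one hydrogen and a formal negative charge. C1 and N7 bear no group other than that hydrogen. The reaction as drawn is `[CH:1]#[N+:4][NH-:7].CC[C:8]#[C:6]C(=O)OC>>CC[c:8]1[nH:7][n:4][cH:1][c:6]1C(=O)OC`. The step drawn here, read from left to right, is a 1,3-dipolar cycloaddition of a nitrile imine to an alkyne.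

Two bonds form, both between the two molecules. C1-C6 joins the carbon end of the chain to the ester-bearing alkyne carbon, and N7-C8 joins the nitrogen end of the chain to the ethyl-bearing alkyne carbon. At the saddle point the reacting atoms form a ring of five atoms. No bond breaks. C6-C8 and C1-N4 are each drawn as a triple bond on the left and as a ring bond on the right, and N4-N7 links the same two nitrogens on both sides. The product `CC[c:8]1[nH:7][n:4][cH:1][c:6]1C(=O)OC` is a pyrazole with no formal charge: C1 now bears C6 and its hydrogen, N7 bears C8 and its hydrogen, C8 bears the ethyl group, and C6 bears the ester group.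

The geometries come from B3LYP-D3(BJ)/def2-SVP; the barriers, electronic energies in the gas phase, count from the separated molecules. -1.1 kcal/mol: by so much this step's barrier moves from M06-2X/def2-TZVP, 7.3 kcal/mol, to ωB97M-V/def2-TZVP, 6.2 kcal/mol. Eight of ten of the 103 steps of its class computed alike show a move between -2.1 kcal/mol and -1.1 kcal/mol, with a median of -1.5 kcal/mol: this step lies at the upper edge of that span. What to allow for on a next step of this class computed alike: 0.6 kcal/mol around the barrier at M06-2X/def2-TZVP with the class's median added, as in eight of ten or more of these steps. Tried on this step: 5.8 kcal/mol expected, 6.2 kcal/mol found at ωB97M-V/def2-TZVP: off by 0.4 kcal/mol, inside the allowance.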